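Start with what the forecaster could see, and what stayed hidden. On view were the two drawn molecules, the bonds that change, and the question asked. Hidden was every number of the calculation. You are in the same seat for the next few minutes, so look at the drawings with me.

The whole step is `[CH:1]#[N+:9][NH-:7].COC(OC)[CH:5]=[CH2:3]>>COC(OC)[C@H:5]1[NH:7][N:9]=[CH:1][CH2:3]1`. To fix the names, partner A is `[CH:1]#[N+:9][NH-:7]`, which bears C1, N7 and N9, and partner B is `[CH2:3]=[CH:5]C(OC)OC`, which bears C3 and C5. Partner A is a chain of three heavy atoms with a formal positive charge on N9 and a formal negative charge on N7. Partner B is an alkene with a methylene end, C3, and with the dimethyl acetal group on C5. Which bonds must appear? C1-C3 forms and N7-C5 forms, and the product is `COC(OC)[C@@H]1CC=NN1`, a ring of five atoms with the acetal carbon attached next to the ring nitrogen that bears hydrogen.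

How did the reasoning run from there? The forecaster pictured a three-atom dipole adding across the double bond through one transition state. The forecaster judged C1 to be the more reactive end of the dipole, and it thought N7 the more weakly bonding end. The forecaster reasoned that C3 would be the more accessible and more nucleophilic carbon of the alkene. The carbon-carbon contact was therefore expected to be the tighter of the two at the saddle point, and the nitrogen-carbon contact was expected to be longer. On the energy, the forecaster argued that this kind of dipole should cost little to bend and that the alkene should be neither activated nor deactivated, so the climb was expected to be low. The forecaster concluded that a low climb should go with an early transition state, that both new bonds would still be long there, and that the double bond would have given up only part of its character.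

Now to the optimised saddle point, where the reacting atoms form a ring of five atoms. It carries a single imaginary frequency of 373i cm-1, and the path has a single stage. What is the carbon-carbon distance? The geometry has C1-C3 at 2.36 Å at the transition state, against C1-C3 at 1.51 Å at the product end of the path. On that distance, the blind forecast of 2.20 Å for C1-C3 at the transition state came out 0.16 Å too short. And the other contact? You find N7-C5 at 2.36 Å, to be set beside N7-C5 at 1.47 Å at the product end of the path. The blind forecast of 2.45 Å for N7-C5 at the transition state came out 0.09 Å too long, which counts as a hit.

Lengths are one way of looking at a bond; bond orders are another. A word on terms: by bond order is meant the Wiberg bond order in the IAO basis, by charge the IAO charge, at B3LYP-D3(BJ)/def2-SVP. Between the two partners, the bond order of C1-C3 at the transition state, 0.27, and that of N7-C5, 0.23, are about the same. Inside partner A the calculation finds a bond order of 2.14 for C1-N9 at the transition state and a bond order of 1.49 for N9-N7. Inside partner B the old double bond shows a bond order of 1.68 for C3-C5. How far along is all this? Measured as progress, the two forming bonds have made 24% of their change in bond order on average. As to where the saddle point lies on the path, the blind forecast that the transition state would be early holds: the saddle point is early.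

What does it cost to get there? Before any energy, the convention: the level is ωB97X-D/def2-TZVP//B3LYP-D3(BJ)/def2-SVP in the gas phase and the energies are given in electronic energy, unless something else is named; a barrier is counted from the separated molecules. Split the climb into its parts and you see that the 11.2 kcal/mol of electronic energy to distort partner A, the 3.5 kcal/mol of electronic energy to distort partner B and the electronic interaction energy of -12.9 kcal/mol between them add up to the barrier of 1.8 kcal/mol in electronic energy above the separated molecules at B3LYP-D3(BJ)/def2-SVP in the gas phase. Between the two partners, the electronic distortion energy of partner A at B3LYP-D3(BJ)/def2-SVP in the gas phase, 11.2 kcal/mol, is larger than that of partner B, 3.5 kcal/mol. Where does the path end? The ring closure comes with a reaction energy in electronic energy between the separate, relaxed molecules of the two sides at ωB97X-D/def2-TZVP//B3LYP-D3(BJ)/def2-SVP in the gas phase that comes to -69.9 kcal/mol. Last, how high is the barrier itself? Across the methods tried, the barrier in electronic energy above the separated molecules in the gas phase, always with the saddle point and the minima on both sides as optimised at B3LYP-D3(BJ)/def2-SVP, comes to 1.8 kcal/mol at B3LYP-D3(BJ)/def2-SVP, 0.7 kcal/mol at B3LYP-D3(BJ)/6-31G(d), 2.6 kcal/mol at M06-2X/6-31G(d), 5.8 kcal/mol at ωB97M-V/def2-TZVP and 7.8 kcal/mol at ωB97X-D/def2-TZVP. For the height of that climb, the blind forecast of 10.0 kcal/mol for the barrier in electronic energy above the separated molecules at ωB97X-D/def2-TZVP//B3LYP-D3(BJ)/def2-SVP in the gas phase came out 2.2 kcal/mol too high.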